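What stays the same in both reactions is the frame, drawn here for the isopropoxy member: `CC(C)O/[C:3]([CH:8]=[CH2:2])=[CH:9]/[C:7](C)=[C:5]=O>>CC(C)O[C:3]1=[CH:8][CH2:2][C:5](=O)[C:7](C)=[CH:9]1`. An open chain of six carbons runs from C5, which carries the oxygen, through C7 with its methyl group, then C9, C3 and C8, to the methylene end C2. C5-C2 forms, and no bond breaks. The product `C[C:7]1=[CH:9][C:3](OC(C)C)=[CH:8][CH2:2][C:5]1=O` holds a six-membered ring. As drawn, C5-C7 drops to a single bond, as do C9-C3 and C8-C2; C7-C9 rises to a double bond, as does C3-C8.

One thing differs: the group on C3, isopropoxy here and 4-bromophenyl in `[CH2:2]=[CH:8]/[C:3](=[CH:9]\[C:7](C)=[C:5]=O)c1ccc(Br)cc1`. C3 is neither end of the new bond nor next to one: it stands two bonds from C2 and three from C5. What has to be known, then? Does a change at that distance reach the barrier at all? Does it reach the charges on the two carbons that join? Does it reach the energy of the whole step?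

Energies need a convention before they mean anything: what follows is electronic energy at ωB97M-V/def2-TZVP on geometries from B3LYP-D3(BJ)/def2-SVP in the gas phase wherever nothing else is named, with each barrier counted from the minimum at the reactant end of the path. How high is the barrier in each member? Going from the 4-bromophenyl member to the isopropoxy member raises the barrier in electronic energy above the minimum at the reactant end of the path at ωB97M-V/def2-TZVP//B3LYP-D3(BJ)/def2-SVP in the gas phase by 2.7 kcal/mol, from 10.0 kcal/mol to 12.7 kcal/mol.

Two barriers say nothing yet about the saddle points behind them. The terms for inspecting those come here: charges are IAO charges and bond orders are Wiberg bond orders in the IAO basis, at B3LYP-D3(BJ)/def2-SVP. Where on the path does each saddle point lie? The transition state is early in both members.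

The bond to ask about is C5-C2, one end at a time. What charge does C5 carry? The calculation has a charge of 0.37 e on C5 at the transition state of the isopropoxy member, beside a charge of 0.39 e on C5 at the transition state of the 4-bromophenyl member. And the other end, C2? The charge on C2 at the transition state of the 4-bromophenyl member, -0.32 e, and that at the transition state of the isopropoxy member, -0.32 e, are about the same.

Where does the step end, with the ring closed? The reaction energy in electronic energy between the minima at the two ends of the path at ωB97M-V/def2-TZVP//B3LYP-D3(BJ)/def2-SVP in the gas phase for the 4-bromophenyl member, -33.5 kcal/mol, and that for the isopropoxy member, -33.5 kcal/mol, are about the same.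

One check remains: do the two barriers depend on the method behind them? The isopropoxy member has a barrier of 8.4 kcal/mol in electronic energy above the minimum at the reactant end of the path at B3LYP-D3(BJ)/def2-SVP in the gas phase for the isopropoxy member. The 4-bromophenyl member has a barrier of 6.4 kcal/mol in electronic energy above the minimum at the reactant end of the path at B3LYP-D3(BJ)/def2-SVP in the gas phase for the 4-bromophenyl member.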